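Here is today's case, and I want you to read it from left to right: `N#Cc1ccc(/[CH:9]=[CH:7]\[CH2:1][O:2][C:4]#[N:5])cc1>>N#Cc1ccc([C@@H:9]([N:5]=[C:4]=[O:2])[CH:7]=[CH2:1])cc1`.

The forecaster thought of one concerted event with a single cyclic transition state and no intermediate along the way. Before we follow that reasoning, read the drawing with care. On the left, C1 carries O2, O2 is joined to C4, and C4 is triple-bonded to N5. C1 is also bonded to C7, C7 is double-bonded to C9, and C9 bears a benzene ring with a cyano group para to it. On the right, N5 sits on C9, and C4 links N5 and O2 by two double bonds. Which bonds change? N5-C9 forms and O2-C1 breaks. C1-C7 rises to a double bond, C7-C9 drops to a single bond, C4-O2 rises to a double bond, and N5-C4 drops to a double bond.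

The step drawn here, read from left to right, is a [3,3]-sigmatropic rearrangement of an allylic cyanate or thiocyanate to an isocyanate or isothiocyanate.

What should the ring on C9 do? The forecaster reasoned that a benzylic C9 would favour a somewhat dissociative transition state. It expected O2-C1 to be on its way to breaking before N5-C9 had come far. It thought N5-C9 would be the longer of the two at the transition state. And the barrier? The forecaster reasoned that the cyano group should temper donation into a developing cation at C9, and it expected this effect on the barrier to be slight. It set its figure for the barrier from what it thought this family of steps should need. What about the position of the transition state? The forecaster argued that swapping the cyanate for the isocyanate should release much energy, so the transition state should not be late. It weighed the two changing bonds against that release and concluded that the transition state would be central.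

Now for what the calculation delivers. At the transition state the reacting atoms form a ring of six atoms. The saddle point comes with a single imaginary frequency of 262i cm-1. Of the stretching of the two forming and breaking bonds in the imaginary mode, O2-C1 makes up 65%.

Let us take the energies next. The level is ωB97M-V/def2-TZVP//B3LYP-D3(BJ)/def2-SVP in the gas phase, the energies are given in electronic energy and a barrier is counted from the reactant at its lowest located minimum, unless something else is named. Over the whole step you get a -25.4 kcal/mol reaction energy at ωB97M-V/def2-TZVP//B3LYP-D3(BJ)/def2-SVP in the gas phase, in electronic energy, between the reactant and the product, each at its lowest located minimum. How high is the climb? The reactant has to cross a 19.8 kcal/mol barrier at ωB97M-V/def2-TZVP//B3LYP-D3(BJ)/def2-SVP in the gas phase, in electronic energy, above the reactant at its lowest located minimum. The blind forecast of 22.0 kcal/mol for the barrier in electronic energy above the reactant at its lowest located minimum at ωB97M-V/def2-TZVP//B3LYP-D3(BJ)/def2-SVP in the gas phase was 2.2 kcal/mol too high.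

Now take the breaking bond. You start from O2-C1 at 1.48 Å at the reactant end of the path, and the saddle point has O2-C1 at 2.04 Å at the transition state. The forecast of 1.98 Å for O2-C1 was 0.06 Å too short, which counts as a hit.

Where does the forming bond stand? The product carries N5-C9 at 1.44 Å at the product end of the path, and the saddle point has N5-C9 at 2.52 Å at the transition state. The forecast of 2.25 Å for N5-C9 was 0.27 Å too short.

Turn now to bond orders and charges. By bond order is meant the Wiberg bond order in the IAO basis, by charge the IAO charge, at B3LYP-D3(BJ)/def2-SVP. The two bonds that form and break carry a bond order of 0.15 for N5-C9 at the transition state and a bond order of 0.34 for O2-C1. Between N5 and O2 the calculation shows a bond order of 2.39 for N5-C4 and a bond order of 1.51 for C4-O2. Along the carbon chain you find a bond order of 1.42 for C1-C7 and a bond order of 1.51 for C7-C9. For the charges, look at the two ends of the cyanate unit. N5 has -0.32 e on N5 at the reactant end of the path beside -0.42 e on N5 at the transition state. O2 has -0.29 e on O2 at the reactant end of the path beside -0.38 e on O2 at the transition state.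

How far has each bond come? N5-C9 stands at 15% of its change in bond order, and O2-C1 stands at 60% of its change in bond order. Along the path N5-C9 lags behind O2-C1. On average the two forming and breaking bonds stand at 38% of their change in bond order at the transition state. The calculation adds a synchronicity of 0.40 at the transition state.

Where, then, does the transition state lie on the path? The blind forecast that the transition state would be central does not hold: this is an early transition state.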